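How close can someone come to the barrier and to the length of the forming bond here, using only the structures?

Take it slowly, and begin with what the forecaster had in front of it: the structures and the bonds that change. It saw no number from the calculation.

The step as drawn is `O([c:4]1[cH:5][c:6](CNC2C[C@@H](CC(=O)C=2)C(F)(F)F)ccc1)C(F)(F)F.[CH3:1]>>C1C(=O)C[C@@H](C(F)(F)F)CC=1NC[C:6]1C=CC=[C:4](OC(F)(F)F)[C@H:5]1[CH3:1]`.

The step is an attack of a small carbon radical at a ring carbon of a six-membered aromatic ring.

Let us read the drawing together. On the left, the ring carbon C5 carries a hydrogen. It stands between C4, which bears the trifluoromethoxy group, and C6, which bears the side chain with the nitrogen. The carbon of the methyl radical is C1, and C1-C5 is the bond that forms. On the right, C5 carries the methyl group, and its bonds to C4 and C6 are drawn single.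

Now for the reasoning from those structures alone. The forecaster reasoned that the ring would give up part of its stability, and it expected the new bond to repay only part of that cost. The forecaster judged the methyl radical nearly neutral in polarity, and it thought polar effects should be small. The forecaster thought that the oxygen on C4 and the alkyl group on C6 could each help slightly. It expected some penalty from attack between two substituents, and it thought the small radical would limit that penalty. It concluded that these influences should roughly cancel, and it expected a barrier close to that of methyl addition to a plain benzene ring. The forecaster pictured an early transition state, and it expected the forming C1-C5 bond to remain long there.

Now we can turn to the calculation. One convention comes first: counting starts at the separated molecules, with gas-phase electronic energy.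

OrbMol v2 (a neural network potential) gave the geometries and energies.

Across the whole step, the computation shows a -18.3 kcal/mol reaction energy between the separated, relaxed molecules of the two sides. At this level the step is downhill, so the guess that the new bond would repay only part of the ring's lost stability did not hold. The step itself has a barrier of 7.1 kcal/mol. The blind forecast of 8.5 kcal/mol for the barrier lay 1.4 kcal/mol too high. The path started from one initial conformer.

Next, look at the ring bonds around the attacked carbon. The reactant has a C6-C5 distance of 1.39 Å at the path's reactant end and C4-C5 at 1.38 Å at the start of the path. The transition state has a C6-C5 length of 1.42 Å at the saddle point and C4-C5 at 1.40 Å at the transition state. The product has C6-C5 measuring 1.51 Å at the path's product end and C4-C5 at 1.49 Å at the end of the path.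

That leaves the new bond, which your question asked about. The optimised product has C5-C1 measuring 1.55 Å at the end of the path, and the saddle point has C5-C1 at 2.18 Å at the saddle point. The forecast of 2.31 Å for C5-C1 proved 0.13 Å too long. The potential mimics ωB97M-V in def2-TZVPD. To match DFT on steps of this kind, the energy of the separated reactants was raised by four tenths of a kcal/mol.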